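The forecaster had before it the two drawn structures, the list of bonds that change, and the name of the method; it had no geometry and no energy. The reactant is `O=[CH:2][CH2:4]N[N:5]=[O:3]` and the product is `O=[CH:2][O:3][N:5]1N[CH2:4]1`. Read off the drawings, the step does the following. C4-C2, the bond from the methylene carbon to the formyl carbon, breaks. C2-O3 forms, which places the formyl group on the oxygen that belonged to the nitroso group. C4-N5 forms, and with the amine nitrogen that already joins C4 and N5 this closes a ring of three atoms in the product. N5-O3 drops to a single bond. The four labelled atoms make up the ring of four atoms in which all of this takes place.

From these drawings the forecaster reasoned that the cleavage of an ordinary carbon-carbon single bond would be costly in itself. It thought that the formyl group would migrate poorly, and that the methylene carbon would receive only limited support from the neighbouring amine nitrogen as its bond stretched. The small ring with two nitrogen atoms was expected to give the closure no help in energy. The forecaster argued that the chain would have to adopt a compact arrangement to bring both new contacts within reach. All of this should make for a demanding climb, and the forecaster settled on a figure for it. The forecaster assumed that the breaking and the two formations would be coupled. It therefore pictured a carbon-carbon bond already stretched a good way, and it expected the new carbon-nitrogen contact to be still long at the same point. A transition state of that kind would lie in the middle of the path, and central was the position the forecaster committed to.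

The optimised saddle point can be taken bond by bond, beginning with the closure of the small ring. The geometry has C4-N5 at 1.75 Å at the transition state, against C4-N5 at 1.46 Å at the product end of the path. For this distance, the blind forecast of 1.95 Å for C4-N5 at the transition state was 0.20 Å too long. The bond that is given up starts from C4-C2 at 1.53 Å at the reactant end of the path, and the saddle point shows C4-C2 at 2.17 Å at the transition state. The forecast of 2.05 Å for C4-C2 was 0.12 Å too short, which counts as a hit. The third contact of the four-membered arrangement appears as C2-O3 at 1.87 Å, to be set beside C2-O3 at 1.35 Å at the product end of the path.

Lengths alone leave open how much bonding has been exchanged. A convention is needed here: by bond order is meant the Wiberg bond order in the IAO basis, by charge the IAO charge, at B3LYP-D3(BJ)/def2-SVP. On that scale the calculation finds C4-C2 with a bond order of 0.31 at the transition state and C4-N5 with a bond order of 0.53. The oxygen end is described by C2-O3 with a bond order of 0.36, while the former nitroso bond appears as N5-O3 with a bond order of 1.23. Expressed as progress, C4-C2 has covered 68% of the way to its product bond order, and C2-O3 has covered 33% of the way to its product bond order. For the ring closure, C4-N5 has covered 54% of the way to its product bond order. As an overall gauge, the three forming and breaking bonds have made 52% of their change in bond order on average. On where the saddle point lies along the path, the blind forecast that the transition state would be central holds: the transition state is central. Regarding the course of the changes, along the path the bonds change in one stage, and along the path C2-O3 lags behind C4-C2.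

What remains is the energy. Throughout what follows, energies are given in electronic energy at ωB97M-V/def2-TZVP//B3LYP-D3(BJ)/def2-SVP in the gas phase, unless something else is named, and a barrier is counted from the minimum at the reactant end of the path. The two minima are connected by a reaction energy of 17.7 kcal/mol in electronic energy between the minima at the two ends of the path at ωB97M-V/def2-TZVP//B3LYP-D3(BJ)/def2-SVP in the gas phase. The climb to the saddle point comes out as a barrier in electronic energy above the minimum at the reactant end of the path at ωB97M-V/def2-TZVP//B3LYP-D3(BJ)/def2-SVP in the gas phase that comes to 93.9 kcal/mol. Set against that value, the blind forecast of 62.0 kcal/mol for the barrier in electronic energy above the minimum at the reactant end of the path at ωB97M-V/def2-TZVP//B3LYP-D3(BJ)/def2-SVP in the gas phase was 31.9 kcal/mol too low.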